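How high is the barrier of this step, and how far does the number differ from one level of theory to another?

Take the bonds that have to be made and broken in `C[Se:4]c1ccoc1.C[C:9](=[O:5])[O:2][OH:3]>>C[Se@:4](c1ccoc1)=[O:3].C[C:9]([OH:5])=[O:2]`: Se4-O3 and H3-O5 form, while O3-H3 and O3-O2 break. As drawn, from left to right, this step is an oxidation of a selenide to the selenoxide by a peracid.

Now read the left side atom by atom. Se4 carries a methyl group and a five-membered ring with one oxygen in it, which gives it two bonds in all. In the other molecule, C9 bears a methyl group, a double bond to O5 and a single bond to O2. O2 is joined to O3, and O3 holds H3. On the right, O3 is bound to Se4 alone, and the former H3 is bound to O5. So O3 goes over to selenium, and H3 goes from O3 to O5. The carbon end changes as well: O2-C9 rises to a double bond and C9-O5 drops to a single bond, which turns the peracid into the acid on the right.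

The saddle point of this step and the minima on both sides were optimised at B3LYP-D3(BJ)/def2-SVP. The two further levels, M06-2X/def2-TZVP and ωB97X-D/def2-TZVP, are single points on those geometries. What does going from the geometry's own level to each of the other two do to the barrier? How high is the barrier at each level? And what is the reaction energy at each of them? Here the level is B3LYP-D3(BJ)/def2-SVP in the gas phase, energies are told in electronic energy and a barrier is measured from the complex of the two partners, save where something else is named.

Take the shifts in the order in which the levels were just named. In the calculation, from B3LYP-D3(BJ)/def2-SVP to M06-2X/def2-TZVP//B3LYP-D3(BJ)/def2-SVP the barrier, counted from the complex of the two partners, rises by 11.3 kcal/mol; both barriers are in electronic energy in the gas phase. For the second single point, from B3LYP-D3(BJ)/def2-SVP to ωB97X-D/def2-TZVP//B3LYP-D3(BJ)/def2-SVP the barrier, counted from the complex of the two partners, rises by 7.2 kcal/mol; both barriers are in electronic energy in the gas phase.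

With the shifts in hand, turn to the barriers themselves, in the same order, with the geometry's own level at the head. The calculation gives a 10.9 kcal/mol barrier above the complex of the two partners, in electronic energy at B3LYP-D3(BJ)/def2-SVP in the gas phase. For the first single point, the saddle point shows a 22.2 kcal/mol barrier above the complex of the two partners, in electronic energy at M06-2X/def2-TZVP//B3LYP-D3(BJ)/def2-SVP in the gas phase. The second single point yields an 18.1 kcal/mol barrier above the complex of the two partners, in electronic energy at ωB97X-D/def2-TZVP//B3LYP-D3(BJ)/def2-SVP in the gas phase.

That leaves the third question, the energy between the two ends of the path.

The step carries a reaction energy of -37.0 kcal/mol between the minima at the two ends of the path, in electronic energy at B3LYP-D3(BJ)/def2-SVP in the gas phase. Across the same two ends, the first single point has a reaction energy of -40.2 kcal/mol between the minima at the two ends of the path, in electronic energy at M06-2X/def2-TZVP//B3LYP-D3(BJ)/def2-SVP in the gas phase. The second single point comes to a reaction energy of -42.5 kcal/mol between the minima at the two ends of the path, in electronic energy at ωB97X-D/def2-TZVP//B3LYP-D3(BJ)/def2-SVP in the gas phase.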